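Student: Several numbers get quoted for one step, so which of them is "the barrier"?

Tutor: Let us start from the step as drawn: `c1ccc(S[C:9]([CH:7]=[CH2:6])=[CH2:3])cc1.N#C[C:4]#[CH:2]>>N#C[C:4]1=[CH:2][CH2:6][CH:7]=[C:9](Sc2ccccc2)[CH2:3]1`. C9 carries a sulfur atom with a phenyl ring on it. C9 is also bonded to the methylene end C3 and to C7, and C7 leads on to the second methylene end, C6. In the other molecule, C4 carries the cyano group and C2 carries a hydrogen. Two bonds form, C6-C2 and C3-C4, and a six-membered ring closes. C7-C9 rises to a double bond, while C6-C7 and C9-C3 each drops to a single bond and C2-C4 drops from a triple to a double bond. As drawn, from left to right, this step is a Diels-Alder reaction with an alkyne as the dienophile.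

What is open? How high does the saddle point of this step lie, in which kind of energy, and counted from which zero? To place one number, we need a convention: unless something else is named, barriers are counted from the separated molecules and given in electronic energy, in the gas phase, at ωB97M-V/def2-TZVP//B3LYP-D3(BJ)/def2-SVP. On that footing the step has a barrier of 18.3 kcal/mol in electronic energy above the separated molecules at ωB97M-V/def2-TZVP//B3LYP-D3(BJ)/def2-SVP in the gas phase.

Now take the kinds of energy one at a time, for the same saddle point. With the zero-point term included, the step shows a barrier of 19.3 kcal/mol in electronic energy with zero-point energy above the separated molecules at ωB97M-V/def2-TZVP//B3LYP-D3(BJ)/def2-SVP in the gas phase. For enthalpy, the calculation has a barrier of 18.6 kcal/mol in enthalpy above the separated molecules at ωB97M-V/def2-TZVP//B3LYP-D3(BJ)/def2-SVP in the gas phase. Moving on to free energy, the step has a barrier of 30.5 kcal/mol in free energy (harmonic, 1 atm) above the separated molecules at ωB97M-V/def2-TZVP//B3LYP-D3(BJ)/def2-SVP in the gas phase. Low modes can be handled in more than one way. The treatment after Grimme gives a barrier of 31.1 kcal/mol in free energy (low modes after Grimme, 1 atm) above the separated molecules at ωB97M-V/def2-TZVP//B3LYP-D3(BJ)/def2-SVP in the gas phase. For a dissolved species, the standard state is the fixed concentration at which its free energy is quoted. On that standard, the harmonic treatment gives a barrier of 28.6 kcal/mol in free energy (harmonic, 1 M) above the separated molecules at ωB97M-V/def2-TZVP//B3LYP-D3(BJ)/def2-SVP in the gas phase. The treatment after Grimme, on the same standard, gives a barrier of 29.3 kcal/mol in free energy (low modes after Grimme, 1 M) above the separated molecules at ωB97M-V/def2-TZVP//B3LYP-D3(BJ)/def2-SVP in the gas phase.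

From where is all this counted? Every value so far starts from the separated molecules. The other starting point gives the step a barrier of 20.5 kcal/mol in electronic energy above the complex of the two partners at ωB97M-V/def2-TZVP//B3LYP-D3(BJ)/def2-SVP in the gas phase. For free energy with the low modes after Grimme, the same zero gives a barrier of 22.8 kcal/mol in free energy (low modes after Grimme, 1 atm) above the complex of the two partners at ωB97M-V/def2-TZVP//B3LYP-D3(BJ)/def2-SVP in the gas phase.

The two zeros can also be compared with the method used for the geometry. Counted from the complex of the two partners the barrier in electronic energy at B3LYP-D3(BJ)/def2-SVP in the gas phase is 3.3 kcal/mol higher than counted from the separated molecules. One caution: in a basis of this size each partner borrows the other's basis functions once the two are close, which lowers the complex and the transition state by a few kcal/mol against the separated molecules (basis-set superposition).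

Now to where the step leads. The geometry method shows a reaction energy that comes to -66.8 kcal/mol in electronic energy between the minima at the two ends of the path at B3LYP-D3(BJ)/def2-SVP in the gas phase. The step has a reaction energy that comes to -67.7 kcal/mol in electronic energy between the minima at the two ends of the path at ωB97M-V/def2-TZVP//B3LYP-D3(BJ)/def2-SVP in the gas phase.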